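`[Pd:1](<-[P:2](C(C)(C)C)(c1ccccc1-c1ccccc1)C(C)(C)C)([CH2:4][CH2:3]c1cc(-c2[nH]nc(n2)-c2ccnc(c2)C#N)ccn1)[Cl:6]`

The tail stays the same on both sides: a pyridine ring on C3, a triazole ring on that pyridine, and another pyridine ring with a nitrile group on the triazole. C4-C3 stays bonded, and P2 and Cl6 stay on Pd1. I write out the step and read the metal. `[Pd:1](<-[P:2](C(C)(C)C)(c1ccccc1-c1ccccc1)C(C)(C)C)([CH2:4][CH2:3]c1cc(-c2[nH]nc(n2)-c2ccnc(c2)C#N)ccn1)[Cl:6]>>[PdH:1]<-1(<-[P:2](c2c(-c3ccccc3)cccc2)(C(C)(C)C)C(C)(C)C)([Cl:6])<-[CH2:4]=[CH:3]1c1nccc(c1)-c1[nH]nc(n1)-c1ccnc(C#N)c1`

The step is the loss of a beta hydrogen from a palladium alkyl to the metal. The ligands of Pd1 at the start include a biphenylyl di-tert-butylphosphine and chloride. The drawing omits it, but at the start H3 and C3 are already held by Pd1, an agostic contact. In the drawing Pd1-H3 forms while C3-H3 breaks; C3 joins Pd1 as part of the bound alkene. At the start C4 stands across Pd1 from P2, at the end the former H3 from Cl6; rearranged forms were not computed. The source of both geometries and energies is OrbMol v2 (a neural network potential).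

The forecaster saw the drawing, the type of step and a note on the start, and no number. It reasoned that the agostic contact had already stretched the carbon-hydrogen bond, so only a short slide of H3 onto the metal remained and the barrier had to be small. It took the Pd1-C4 bond, opposite the phosphine, to be long and weak, ready to turn into a side-on alkene hold, and it saw H3 arriving in a good place opposite chloride, a weak donor. It gave the bulky phosphine little weight, as the geometry changed little, and it let the pyridine on C3 weaken the breaking bond and make the alkene a better acceptor from the metal, with only mild withdrawal from the remote rings. It placed the product slightly uphill of the agostic form, as a strong carbon-hydrogen bond was traded for a metal-hydrogen bond and an alkene hold. It pictured a saddle point late in Pd1-H3, with C3-H3 well stretched but not fully broken.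

Now I turn to the calculation. OrbMol v2 aims to copy ωB97M-V/def2-TZVPD, and a small network trained at that level on like steps corrected the electronic energies. I start with the energies. Barriers count from the starting minimum, in gas-phase electronic energy. I get a climb of 1.4 kcal/mol to the saddle point. One starting conformer stands behind the barrier. On the barrier the forecaster named 4.5 kcal/mol, which is 3.1 kcal/mol too high. Counted from the start, the final form is 5.7 kcal/mol lower. The guess for the end minus the start, 2.0 kcal/mol, lay 7.7 kcal/mol too high. This is one step of the cycle, from a complex treated as formed.

I follow H3 along the path. C3-H3 goes from 1.22 Å in the first minimum to 1.60 Å at the saddle point. The guess for C3-H3 at the saddle, 1.45 Å, was 0.15 Å too short. Pd1-H3 is 1.55 Å at the saddle point and 1.52 Å in the second minimum. The guess of 1.60 Å for Pd1-H3 at the saddle point came out 0.05 Å too long. Then I look around the metal. Pd1-C3 is 2.29 Å in the first minimum and 2.26 Å at the saddle point. At the saddle point Pd1-C4 comes to 2.13 Å; it is 2.01 Å in the first minimum and 2.38 Å in the second minimum. At the saddle point Pd1-P2 is 2.36 Å; it is 2.43 Å in the first minimum and 2.27 Å in the second minimum. Pd1-Cl6 moves from 2.34 Å in the first minimum to 2.39 Å at the saddle point and to 2.42 Å in the second minimum. C4-C3 passes from 1.47 Å in the first minimum to 1.40 Å in the transition structure and to 1.35 Å in the second minimum. The angle P2-Pd1-H3 passes from 85° at the transition state to 69° in the second minimum.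

I end with what limits these numbers. In one direction, forward or back, the barrier is near the error of the method. Zero-point energy is left out of the electronic energies, and a hydrogen moves in this step.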